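How far has the one new bond come when this chain reaches its transition state? I start from the drawing: `C[C:5](=[CH2:8])[N-:3][N+:9]#[C:4]c1ccc(C#N)cc1>>C[C:5]1=[N:3][N:9]=[C:4](c2ccc(C#N)cc2)[CH2:8]1`. The reactant is an open chain: C8, C5, N3, N9, C4. C8 is a methylene end, double-bonded to C5. C5 also carries a methyl group. N3 has the formal minus charge and N9 the formal plus charge. C4 is triple-bonded to N9 and carries a benzene ring with a cyano group para to that link. The product is a five-membered ring. So the two chain ends must meet.

The step drawn here, read from left to right, is a 1,5-electrocyclisation of an N-vinyl nitrile imine.

I list the changes. C4-C8 forms. C5-C8 drops to a single bond. N3-C5 rises to a double bond. C4-N9 is triple on the left and double on the right. N3-N9 is drawn single on both sides. Two questions stay open. How far has each bond moved at the saddle point? Does charge shift on the two carbons that join?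

I need my measures now: the charges are IAO charges and the bond orders are of Wiberg's kind, in the IAO basis, at B3LYP-D3(BJ)/def2-SVP. I take the new bond. The saddle point has C4-C8 measuring 2.41 Å at the transition state, against C4-C8 measuring 1.50 Å at the product end of the path. Its order gives C4-C8 with a bond order of 0.32 at the transition state. C4-C8 stands at 27% of its change in bond order. The transition state is early.

Now the other bonds. The optimised structure has C5-C8 with a bond order of 1.54 at the transition state, N3-C5 with a bond order of 1.29 and C4-N9 with a bond order of 1.97. Beside them stands N3-N9 with a bond order of 1.38.

Next, the charges. The chain has a charge of 0.05 e on C4 at the reactant end of the path, and the saddle point has a charge of 0.05 e on C4 at the transition state. The methylene end has a charge of -0.37 e on C8 at the reactant end of the path, and the saddle point has a charge of -0.38 e on C8 at the transition state.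

Is there an intermediate on the way? The path has a single stage.

Now I turn to energy: energies are given in free energy (low modes after Grimme, 1 M) at ωB97M-V/def2-TZVP//B3LYP-D3(BJ)/def2-SVP in the gas phase, unless something else is named, and a barrier is counted from the reactant at its lowest located minimum. How high is the climb? The calculation gives a barrier of 13.7 kcal/mol above the reactant at its lowest located minimum, in free energy (low modes after Grimme, 1 M) at ωB97M-V/def2-TZVP//B3LYP-D3(BJ)/def2-SVP in the gas phase. Where does the step end? I arrive at a reaction energy of -50.0 kcal/mol between the reactant and the product, each at its lowest located minimum, in free energy (low modes after Grimme, 1 M) at ωB97M-V/def2-TZVP//B3LYP-D3(BJ)/def2-SVP in the gas phase.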